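What the forecaster could see was limited to the structures, the bonds that change, the level, the medium and the question put to it; it saw no number of the calculation. The step as drawn is `C[C:5]#[N+:8][CH2-:6].C[C:2]#[C:7]c1c(F)c(F)c(F)c(F)c1F>>C[C:5]1=[N:8][CH2:6][C:2](C)=[C:7]1c1c(F)c(F)c(F)c(F)c1F`. As drawn, from left to right, this step is a 1,3-dipolar cycloaddition of a nitrile ylide to an alkyne. Partner A is `[CH2-:6][N+:8]#[C:5]C`, which bears C5, C6 and N8, and partner B is `C[C:2]#[C:7]c1c(F)c(F)c(F)c(F)c1F`, which bears C2 and C7.

Read off the drawing, C5 bears a methyl group and is joined to N8, and N8 is joined to the methylene end C6. The formal positive charge stands on N8 and the formal negative charge on C6. In the other molecule, C7 bears the pentafluorophenyl ring, C2 bears a methyl group, and a triple bond joins the two. The new bonds are C5-C7 and C6-C2, and they close the ring. The drawn product is a five-membered ring that holds one nitrogen, with one double bond to that nitrogen and one between two carbons.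

The forecaster judged the nitrile ylide to be a very reactive dipole. It expected a small gap between the occupied frontier orbital of partner A and the empty orbital of partner B. The forecaster reasoned that the pentafluorophenyl ring would lower that empty orbital, and that this would speed the reaction. The barrier on the electronic surface should then be low. The forecaster expected the donation to run mainly from C6 into C2. That should leave C6-C2 short at the transition state and C5-C7 long. The forecaster concluded that the transition state would be early, since the barrier would be low and the bonds would stand far from their final lengths.

The calculation opens with the frontier orbitals of the two molecules. Partner A has the HOMO of partner A at -5.3 eV at B3LYP-D3(BJ)/def2-SVP and the LUMO of partner A at -0.1 eV at B3LYP-D3(BJ)/def2-SVP. Partner B has the HOMO of partner B at -6.8 eV at B3LYP-D3(BJ)/def2-SVP and the LUMO of partner B at -1.6 eV at B3LYP-D3(BJ)/def2-SVP. The gap from the HOMO of partner B to the LUMO of partner A at B3LYP-D3(BJ)/def2-SVP, 6.7 eV, is larger than the gap from the HOMO of partner A to the LUMO of partner B at B3LYP-D3(BJ)/def2-SVP, 3.8 eV.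

For the energies of the step, energies are given in electronic energy at ωB97M-V/def2-TZVP//B3LYP-D3(BJ)/def2-SVP in the gas phase, unless something else is named, and a barrier is counted from the complex of the two partners. The path runs in one stage. The step as a whole has a reaction energy in electronic energy between the minima at the two ends of the path at ωB97M-V/def2-TZVP//B3LYP-D3(BJ)/def2-SVP in the gas phase that comes to -91.3 kcal/mol. The climb from the complex comes out as a 12.6 kcal/mol barrier in electronic energy above the complex of the two partners at ωB97M-V/def2-TZVP//B3LYP-D3(BJ)/def2-SVP in the gas phase. The blind forecast of 8.0 kcal/mol for the barrier in electronic energy above the complex of the two partners at ωB97M-V/def2-TZVP//B3LYP-D3(BJ)/def2-SVP in the gas phase lies 4.6 kcal/mol under the calculated value.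

The geometry of the saddle point is the next question. The optimised structure has C5-C7 at 2.51 Å at the transition state. On this contact, the forecast of 2.65 Å for C5-C7 is 0.14 Å longer than the calculated value and counts as a hit. The other new bond completes the geometry, with C6-C2 at 2.46 Å. The forecast of 2.25 Å for C6-C2 is 0.21 Å shorter than the calculated value. The product end of the path has C5-C7 at 1.49 Å at the product end of the path and C6-C2 at 1.51 Å.

The electronic description needs its convention: charges are IAO charges and bond orders are Wiberg bond orders in the IAO basis, at B3LYP-D3(BJ)/def2-SVP. The charges of partner A run from -0.07 e on C5 at the reactant end of the path to 0.07 e on C5 at the transition state. The methylene end runs from -0.30 e on C6 at the reactant end of the path to -0.27 e on C6 at the transition state. In partner B the path leads from -0.07 e on C7 at the reactant end of the path to -0.10 e on C7 at the transition state. The methyl-bearing carbon runs from 0.00 e on C2 at the reactant end of the path to -0.03 e on C2 at the transition state.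

The computed structure has C5-C7 with a bond order of 0.16 and C6-C2 with a bond order of 0.21. The bonds present in the two molecules from the outset appear there too, with C7-C2 with a bond order of 2.51 and C6-N8 with a bond order of 1.43. C5-C7 has made 15% of its change in bond order, and C6-C2 has made 21% of its change in bond order. On average the two forming bonds stand at 18% of their change in bond order. As for the position of the saddle point along the path, the blind forecast that the transition state would be early holds: the saddle point is early.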